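What does this step do to its atoms, and what margin should I keep on a further step of its kind?

Start with the groups that sit on and next to the reacting atoms, as the drawing gives them: `C[O:2][C:4][CH2:5]c1cccnc1>>C[O:2]/[CH:4]=[CH:5]/c1cccnc1`.

As drawn, from left to right, this step is a 1,2-shift of hydrogen in a singlet carbene.

The molecule on the left has a methoxy group on its carbene carbon, C4. That carbon has two neighbours, the methoxy oxygen O2 and the carbon C5, and it carries no hydrogen. C5 is a methylene carbon: it bears H5, a second hydrogen and a pyridine ring. The ring is joined to C5 through a ring carbon that has one further ring carbon between it and the ring nitrogen.

The molecule on the right is an alkene. Here C4 bears O2, the former H5 and C5, while C5 bears its remaining hydrogen and the pyridine ring. As drawn, the methoxy group and the ring stand trans across the double bond.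

H5 is the atom that passes, from C5 to C4. The H5-C5 bond breaks, and H5-C4 is the new bond on the product side. C5-C4 rises to a double bond.

The two levels differ in how the energy is computed, not in the structures: the geometries are those of B3LYP-D3(BJ)/def2-SVP; the energies are electronic, in the gas phase; a reaction energy is the difference between the reactant and the product, each at its lowest located minimum.

The reaction energy of this step is -55.1 kcal/mol at B3LYP-D3(BJ)/def2-SVP, -49.4 kcal/mol at ωB97M-V/def2-TZVP; that is a shift of +5.7 kcal/mol.

Within the class, over 117 counted steps, the shift has its median at +3.7 kcal/mol; +2.6 kcal/mol to +5.4 kcal/mol holds eight of ten; this step, one of those counted, lies over that span.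

With a further step of this class in hand, the reaction energy at ωB97M-V/def2-TZVP is estimated as the one at B3LYP-D3(BJ)/def2-SVP plus 3.7 kcal/mol, usually to within 1.7 kcal/mol (how far that span reaches from its median); the margin is on the shift between the two levels alone, not on how accurate either level is.

On this step: -55.1 kcal/mol plus 3.7 kcal/mol gives -51.4 kcal/mol, where ωB97M-V/def2-TZVP gives -49.4 kcal/mol, 2.0 kcal/mol away, outside the margin.

How often such an estimate holds was counted on some computed cases of the class; for further cases it may hold less often.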